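Start where the forecaster started, with this drawing: `COC[C:8]1=[CH:7][CH:4]=[CH:3][S:2][C:5]1(C)C>>COC[C:8](/[CH:7]=[CH:4]\[CH:3]=[S:2])=[C:5](C)C`. The forecaster reasoned that a large, soft sulfur would hold its saturated neighbour by a long and weak sigma bond. It thought that this weak bond should make the opening cheaper than it would be in an all-carbon ring.

Before we follow that thought any further, read the drawing with me. What do you see on the left? The left-hand structure is a six-membered ring with one sulfur in it. S2 is bonded to C3 and to C5, C5 carries two methyl groups, and C8 carries the methoxymethyl group. What has to happen to reach the right-hand side? S2-C5 breaks. In the drawn product, S2-C3 rises to a double bond, C5-C8 rises to a double bond and C7-C4 rises to a double bond. Meanwhile C8-C7 drops to a single bond and C4-C3 drops to a single bond.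

The step drawn here, read from left to right, is a six-electron ring opening of a 2H-thiopyran, in which the bond from sulfur to the saturated ring carbon breaks, to an open-chain thiocarbonyl compound with a cis middle double bond.

Now back to the forecaster, who had a second thought to weigh against the first. The forecaster expected S2-C3 in the product to be a poor pi bond, so the open chain should lie well above the closed ring. And what of the shape of the saddle point? The forecaster reasoned that a costly opening like this would have a late transition state displaced toward the product. It expected S2-C5 to be stretched well past its equilibrium value at that point. So you have three things to check: a barrier, a length and the look of the transition state.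

Let us turn to the calculation, and first to its terms. For every energy from here on, the setting, unless another is named: electronic energy, ωB97M-V/def2-TZVP//B3LYP-D3(BJ)/def2-SVP, the gas phase, with a barrier measured from the minimum at the reactant end of the path. What does the whole opening cost, end to end? Here you have a reaction energy that comes to 27.6 kcal/mol in electronic energy between the minima at the two ends of the path at ωB97M-V/def2-TZVP//B3LYP-D3(BJ)/def2-SVP in the gas phase. What lies between the two ends? The path has a single stage. And how high is the pass? The climb comes out as a 32.6 kcal/mol barrier in electronic energy above the minimum at the reactant end of the path at ωB97M-V/def2-TZVP//B3LYP-D3(BJ)/def2-SVP in the gas phase. The blind forecast of 31.0 kcal/mol for the barrier in electronic energy above the minimum at the reactant end of the path at ωB97M-V/def2-TZVP//B3LYP-D3(BJ)/def2-SVP in the gas phase was 1.6 kcal/mol too low, which counts as a hit.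

Now take the breaking bond itself. The ring starts out with S2-C5 measuring 1.87 Å at the reactant end of the path, and next comes S2-C5 measuring 2.73 Å at the transition state. The forecast of 2.40 Å for S2-C5 was 0.33 Å too short.

How far has everything else come at the saddle point? One word on the terms first: the charges are IAO charges and the bond orders are of Wiberg's kind, in the IAO basis, at B3LYP-D3(BJ)/def2-SVP. Look at the two atoms of the breaking bond. Sulfur goes from 0.17 e on S2 at the reactant end of the path to -0.08 e on S2 at the transition state. Its partner goes from -0.01 e on C5 at the reactant end of the path to 0.13 e on C5 at the transition state. What about the rest of the chain? Along it you find a bond order of 1.59 for S2-C3, a bond order of 1.46 for C5-C8 and a bond order of 1.47 for C7-C4. Beside these stand a bond order of 1.31 for C8-C7 and a bond order of 1.34 for C4-C3. The breaking bond keeps a bond order of 0.24 for S2-C5, and S2-C5 stands at 79% of its change in bond order. The blind forecast that the transition state would be late holds: this is a late transition state.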